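`c1ccc([N+:5](=[CH2:7])[O-:4])cc1.C[CH:1]=[CH2:9]>>C[C@@H:1]1[O:4][N:5](c2ccccc2)[CH2:7][CH2:9]1`

`c1ccc([N+:5](=[CH2:7])[O-:4])cc1.O=[N+]([O-])[CH:1]=[CH2:9]>>O=[N+]([O-])[C@H:1]1[O:4][N:5](c2ccccc2)[CH2:7][CH2:9]1`

The two reactions shown share their class: either one, taken from left to right as drawn, is a 1,3-dipolar cycloaddition of a nitrone to an alkene.

The one change between the two structures is the group on C1: the first reaction drawn is the methyl member, with a methyl group on that carbon, and the second is the nitro member, with a nitro group there. On the left-hand side of each reaction stand two separate molecules. One is the same in both members, a nitrone whose nitrogen N5 carries a phenyl ring, the oxygen O4 and, through a double bond, the methylene carbon C7; N5 bears a formal positive charge and O4 a formal negative one. The other is an alkene, with a double bond between C1 and the methylene carbon C9. On the right-hand side of each reaction stands one molecule, with a ring of five atoms running C1, O4, N5, C7, C9 and back to C1. In both members, C7-C9 forms and O4-C1 forms. C7-N5 drops to a single bond, and C9-C1 drops to a single bond. The formal charges on N5 and O4 are gone. The changed group sits directly on C1 in both members: on the left-hand side on an alkene carbon, on the right-hand side on the ring carbon bonded to O4 and C9.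

Reactants and products keep the structures optimised at B3LYP-D3(BJ)/def2-SVP, at whichever level their energy is computed; for both members the reaction energy is taken between the separate, relaxed molecules of the two sides, right-hand side less left-hand side; neither the kind of energy nor the medium changes: each number is an electronic reaction energy in the gas phase; a difference of 1.0 kcal/mol or less is too close to call; above that, the lower reaction energy is the more negative or less positive one.

The methyl member's reaction energy at B3LYP-D3(BJ)/def2-SVP amounts to -38.3 kcal/mol, the nitro member's to -39.9 kcal/mol, so that the nitro member lies 1.6 kcal/mol lower.

Taken at ωB97M-V/def2-TZVP, the reaction energy is -40.5 kcal/mol in the methyl member's case and -41.9 kcal/mol in the nitro member's; the two differ by 1.4 kcal/mol, with the nitro member the lower.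

On paper, the nitro member's reaction forwards and the methyl member's backwards add up to an exchange, whose energy is the nitro member's reaction energy less the methyl member's.

As the level changes, the methyl member's reaction energy shifts by -2.2 kcal/mol, the nitro member's by -2.0 kcal/mol; the difference was -1.6 kcal/mol and becomes -1.4 kcal/mol: a change of 0.2 kcal/mol.

For 534 counted pairs from 643 reactions of the class, the median shift of a reaction energy is 3.7 kcal/mol in size, the median change of a difference 0.8 kcal/mol; eight in ten differences change by 1.6 kcal/mol or less; a lower member can be named at B3LYP-D3(BJ)/def2-SVP in 385 pairs: at ωB97M-V/def2-TZVP the same member is lower in 341, the other in 1, and the call is too close in 43; this pair was itself counted for the class.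

If a further pair from the class is to be judged, estimate the difference at ωB97M-V/def2-TZVP by the one at B3LYP-D3(BJ)/def2-SVP; eight times out of ten the two lie within 1.6 kcal/mol; in 341 of the 385 ranked pairs the lower member stays the same; for a single reaction energy the median shift is 3.7 kcal/mol: at least twice a difference's 0.8 kcal/mol; the 1.6 kcal/mol reflects how the differences scatter, not how accurate either level is.

This pair's own difference changes by 0.2 kcal/mol between the two settings, within the rule's 1.6 kcal/mol; the ranking is the same both times: the nitro member lies lower at B3LYP-D3(BJ)/def2-SVP and at ωB97M-V/def2-TZVP.

How often such an estimate holds was counted on some computed cases of the class; for further cases it may hold less often.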